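`COC[C:1]#[C:8][CH2:4][O:7][S@:5](C)=O>>COC[C:1](=[C:8]=[CH2:4])[S@@:5](C)(=O)=[O:7]`

`C[S@:5](=O)[O:7][CH2:4][C:8]#[C:1]c1ccccc1>>C[S@:5](=O)(=[O:7])[C:1](c1ccccc1)=[C:8]=[CH2:4]`

The two reactions drawn here belong to one class: read from left to right, each is a [2,3] rearrangement of a propargyl sulfinate to an allenyl sulfone.

What stays the same in both reactions is the reacting frame with its sulfur end. In each reactant a methylene carbon, C4, carries the ester oxygen O7 and is joined to the alkyne carbon C8, and C8 is triply bonded to C1. O7 is bonded to the sulfur S5, which also bears a methyl group and a doubly bonded oxygen. In both reactions the bond C1-S5 forms and the bond C4-O7 breaks, and the reacting atoms C1, C8, C4, O7 and S5 form a ring of five atoms at the transition state. C8-C4 rises to a double bond, O7-S5 rises to a double bond, and C1-C8, triple in the reactant, is a double bond in the product. The one group that is changed sits on C1, an atom that gains a bond: the methoxymethyl member has a methylene carbon there, linked through an ether oxygen to a methyl group, and the phenyl member has a phenyl ring bonded directly to C1. Each product is an allene, with C1, C8 and C4 joined by two double bonds and C4 as its terminal methylene. C1 carries the changed group and the methyl sulfone, whose sulfur S5 bears two doubly bonded oxygens.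

At 1.0 kcal/mol or less a gap counts as too close to call; the two barriers have the same kind of zero: the reactant at its lowest located minimum; the barriers are given at B3LYP-D3(BJ)/def2-SVP, in the gas phase, all of them; both kinds of energy are computed on one set of geometries, optimised at B3LYP-D3(BJ)/def2-SVP, with the harmonic frequencies from there; 298.15 K and 1 atm, ideal gas, are the conditions of the free energies.

For the methoxymethyl member the barrier in electronic energy is 31.2 kcal/mol, for the phenyl member it is 34.0 kcal/mol; the methoxymethyl member's is the lower by 2.8 kcal/mol.

The methoxymethyl member comes to a barrier of 32.3 kcal/mol in free energy, the phenyl member to one of 35.6 kcal/mol; the gap is 3.3 kcal/mol, and the lower barrier is the methoxymethyl member's.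

The barriers move by +1.1 kcal/mol for the methoxymethyl member and by +1.6 kcal/mol for the phenyl member between electronic energy and free energy; the gap between the two, counted as the phenyl member's barrier less the methoxymethyl member's, changes from +2.8 kcal/mol to +3.3 kcal/mol, by 0.5 kcal/mol.

For the 39 pairs counted in this class, which 33 reactions make up, a gap moves by 0.5 kcal/mol in the median where a barrier moves by 1.1 kcal/mol (sizes alone), and by 1.6 kcal/mol or less in eight pairs of ten; among the 13 pairs with a called gap in electronic energy the order is the same in free energy for 10, the other way round for none and too close to call for 3; this pair is one of those counted.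

Turning to a further pair of the class, the gap in free energy is usually found within 1.6 kcal/mol of the gap in electronic energy; the barriers themselves move at least twice as far: 1.1 kcal/mol in the median against 0.5 kcal/mol; none of these numbers says how accurate the harmonic treatment is.

With 0.5 kcal/mol, the move of this pair's gap lies within the allowance of 1.6 kcal/mol; the order of the two holds, with the methoxymethyl member the lower in electronic energy as in free energy.

How often such an estimate holds was counted on some computed cases of the class; for further cases it may hold less often.

A basis as small as def2-SVP describes oxidised sulfur poorly. With the geometries unchanged, a better level, ωB97M-V/def2-TZVP, gives electronic barriers of 24.9 kcal/mol for the methoxymethyl member and 28.6 kcal/mol for the phenyl member.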